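The bonds at stake are named by the atom labels of the reaction as drawn, `CO[C:3]1=[CH:8][C:6](=O)[C@@H:2]1OC(C)=O>>CO/[C:3]([CH:8]=[C:6]=O)=[CH:2]/OC(C)=O`. C6-C2 breaks, and the drawing shows no bond that forms between two atoms previously unbonded. C6-C8 rises to a double bond, C3-C2 rises to a double bond, and C8-C3 drops to a single bond. The reactant carries a four-membered ring with a ketone carbonyl, while the product carries no ring at all. C3 holds the methoxy group on both sides of the arrow, C2 holds the acetoxy group, and C6 keeps its oxygen. C2 is a stereocentre in the reactant and a double-bond carbon in the product. The step drawn here, read from left to right, is an electrocyclic ring opening of a cyclobutenone to a vinylketene.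

How high is the saddle point that separates these two structures? Counted from where, at which level of theory, and in which medium? One saddle point can be quoted as several numbers, each correct for its own setting. Energies are given in electronic energy at ωB97M-V/def2-TZVP//B3LYP-D3(BJ)/def2-SVP in the gas phase, unless something else is named, and a barrier is counted from the reactant at its lowest located minimum. For this ring opening, the calculation arrives at a barrier in electronic energy above the reactant at its lowest located minimum at ωB97M-V/def2-TZVP//B3LYP-D3(BJ)/def2-SVP in the gas phase that comes to 34.6 kcal/mol.

Another starting point lies on the path itself. That count yields a barrier in electronic energy above the minimum at the reactant end of the path at ωB97M-V/def2-TZVP//B3LYP-D3(BJ)/def2-SVP in the gas phase that comes to 34.6 kcal/mol.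

The level of theory is the next thing to vary, and the structures stay untouched while it changes. With the saddle point and the minima on both sides kept as optimised at B3LYP-D3(BJ)/def2-SVP, the barrier in electronic energy above the reactant at its lowest located minimum in the gas phase comes to 31.1 kcal/mol at B3LYP-D3(BJ)/def2-SVP, 29.8 kcal/mol at B3LYP-D3(BJ)/def2-TZVP, 33.1 kcal/mol at PBE0-D3(BJ)/def2-TZVP and 34.6 kcal/mol at ωB97M-V/def2-TZVP. How far do the single-point values lie from the number at the level of the geometries? Set against B3LYP-D3(BJ)/def2-SVP, B3LYP-D3(BJ)/def2-TZVP//B3LYP-D3(BJ)/def2-SVP lowers the barrier, counted from the reactant at its lowest located minimum, by 1.3 kcal/mol, both in electronic energy in the gas phase. In the opposite sense, set against B3LYP-D3(BJ)/def2-SVP, PBE0-D3(BJ)/def2-TZVP//B3LYP-D3(BJ)/def2-SVP raises the barrier, counted from the reactant at its lowest located minimum, by 2.0 kcal/mol, both in electronic energy in the gas phase.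

The last question is what a continuum medium does to the same saddle point. Two continuum models are applied to each of two solvents. Going from the gas phase to a conductor-like polarizable continuum model of acetonitrile at B3LYP-D3(BJ)/def2-SVP, in electronic energy, moves the barrier, counted from the reactant at its lowest located minimum, by 0.9 kcal/mol, which counts as about the same, while going from the gas phase to the SMD (solvation model based on density) continuum model of acetonitrile at B3LYP-D3(BJ)/def2-SVP, in electronic energy, raises the barrier, counted from the reactant at its lowest located minimum, by 1.4 kcal/mol. For the second solvent, going from the gas phase to a conductor-like polarizable continuum model of toluene at B3LYP-D3(BJ)/def2-SVP, in electronic energy, moves the barrier, counted from the reactant at its lowest located minimum, by 0.5 kcal/mol, which counts as about the same, while going from the gas phase to the SMD (solvation model based on density) continuum model of toluene at B3LYP-D3(BJ)/def2-SVP, in electronic energy, moves the barrier, counted from the reactant at its lowest located minimum, by 1.0 kcal/mol, which counts as about the same.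

Where does the step lead once the saddle point is passed? The step has a reaction energy of 3.3 kcal/mol in electronic energy between the minima at the two ends of the path at ωB97M-V/def2-TZVP//B3LYP-D3(BJ)/def2-SVP in the gas phase. The reaction has a reaction energy of -0.2 kcal/mol in electronic energy between the minima at the two ends of the path at B3LYP-D3(BJ)/def2-SVP in the gas phase.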